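Before you ask how the two paths part, look at what they share. Both start from the same molecule, `COC(=O)[C:1]([CH2:9][O:8][CH:2]=[CH2:4])=[CH2:6]`. C1 carries the ester group. It is also joined by a double bond to the methylene end C6, and by a single bond to C9. C9 is bonded to O8, O8 to C2, and C2 is joined to the methylene end C4 by a double bond. Now walk along the chain from C4 through C2, O8, C9 and C1 to C6. What do you find? Six atoms, with a double bond at each end of the chain.

Here is the reaction as drawn: `COC(=O)[C:1]([CH2:9][O:8][CH:2]=[CH2:4])=[CH2:6]>>COC(=O)[C:1](=[CH2:9])[CH2:6][CH2:4][CH:2]=[O:8]`. C4-C6 forms and O8-C9 breaks. C2-O8 rises to a double bond, and so does C9-C1. C4-C2 drops to a single bond, and so does C1-C6. The product is `[CH2:9]=[C:1]([CH2:6][CH2:4][CH:2]=[O:8])C(=O)OC`, with an aldehyde at one end of the new chain and C9 as the methylene end on C1.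

Where, then, is the fork? Both paths change the same bonds, and they go by two names. At the transition state the reacting atoms form a ring of six atoms: on one path that ring is a boat, on the other a chair. How high is the barrier through the boat, and how high through the chair? And in what do the two transition states differ?

You need two terms for what comes next: bond orders are Wiberg bond orders in the IAO basis and charges are IAO charges, at B3LYP-D3(BJ)/def2-SVP. Where on each path does the transition state stand? The transition state is central in both paths.

Now the heights. For every energy from here on, barriers are counted from the reactant at its lowest located minimum; unless something else is named they are given in electronic energy, in the gas phase, at ωB97M-V/def2-TZVP//B3LYP-D3(BJ)/def2-SVP. In the calculation, from the chair path to the boat path the barrier in electronic energy above the reactant at its lowest located minimum at ωB97M-V/def2-TZVP//B3LYP-D3(BJ)/def2-SVP in the gas phase goes up by 5.6 kcal/mol, from 29.7 kcal/mol to 35.3 kcal/mol. Which of the two shapes does that settle on? The chair path is favoured over the boat path, of the paths computed.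

What sets the two transition states apart? Start with the changing bonds and the charges on the atoms around the ring, and the two paths are about the same in the mean share of their change in bond order that the two forming and breaking bonds have made, the charge on O8, the charge on C9, the charge on C6 and the synchronicity, all at the transition state. What about C4, the carbon that gains the new bond to C6? Here the two saddle points part: the charge on C4 at the boat transition state, -0.34 e, is more negative than that at the chair transition state, -0.31 e.

Both paths end in the same molecule. What does the calculation give for the reaction energy on each? The reaction energy in electronic energy between the separate, relaxed molecules of the two sides at ωB97M-V/def2-TZVP//B3LYP-D3(BJ)/def2-SVP in the gas phase on the chair path, -18.2 kcal/mol, and that on the boat path, -18.2 kcal/mol, are about the same.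

Last, turn to the level used for the geometries: the barrier in electronic energy above the reactant at its lowest located minimum at B3LYP-D3(BJ)/def2-SVP in the gas phase on the boat path, 30.7 kcal/mol, is higher than that on the chair path, 26.1 kcal/mol.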